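Student: Which bonds have to be made and broken to get from the left side to the right side of `CC[N:7]=[N+:6]=[N-:3].Fc1cccc([C:2]#[CH:5])c1>>CC[n:7]1[n:6][n:3][c:2](-c2cccc(F)c2)[cH:5]1`?

Tutor: Two bonds have to be made, N7-C5 and N3-C2, and neither exists on the left side. None is broken outright, as drawn.

As drawn, from left to right, this step is a 1,3-dipolar cycloaddition of an azide to an alkyne.

The azide on the left is ethyl azide, a chain of three nitrogens. N7 carries the ethyl group and is double-bonded to N6; N6 carries a formal positive charge and is double-bonded to N3; N3 carries a formal negative charge. The alkyne is a terminal one, with a carbon-carbon triple bond between C5 and C2. C5 carries a hydrogen, and C2 carries a benzene ring with a fluorine meta to the alkyne. The right side is one neutral triazole, a ring of five atoms. In it, N7, bearing the ethyl group, is bonded to N6 and to C5; C5, bearing the hydrogen, is bonded to C2; C2, bearing the fluorophenyl group, is bonded to N3; and N3 is bonded to N6. The triple bond of the alkyne and both formal charges are gone from this drawing.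

The geometries come from B3LYP-D3(BJ)/def2-SVP and stay the same at both levels; each reaction energy is taken between the separate, relaxed molecules of the two sides; all energies are electronic energies in the gas phase. From B3LYP/def2-SVP to B3LYP-D3(BJ)/def2-SVP this step's reaction energy goes from -70.9 kcal/mol to -76.5 kcal/mol; the shift is -5.6 kcal/mol. In this class, with 427 steps counted, the shift has a median of -6.7 kcal/mol, eight of ten from -8.2 kcal/mol to -5.3 kcal/mol; this step is among those counted and lies inside that span. For a further step of this class, the class's rule gives its reaction energy at B3LYP-D3(BJ)/def2-SVP as the one at B3LYP/def2-SVP less 6.7 kcal/mol, allowing 1.5 kcal/mol, as far as that span reaches from the median; that margin is on the change of level alone. Worked on this step, -70.9 kcal/mol less 6.7 kcal/mol makes -77.6 kcal/mol, where B3LYP-D3(BJ)/def2-SVP gives -76.5 kcal/mol, a gap of 1.1 kcal/mol, inside the margin.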